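The bonds to make and break can be read from the drawing: in `CCO[C:4]1=[CH:3]CCC1.C[C:5](=[O:9])[O:2][OH:1]>>CCO[C@:4]12CCC[C@H:3]1[O:1]2.C[C:5]([OH:9])=[O:2]`, C4-O1 and C3-O1 form, H1-O9 forms, and O1-H1 and O1-O2 break. Oxygen O1 starts out on the peracid, bonded to O2 and H1, and ends up in a three-membered ring with C3 and C4. H1 ends up on O9, on the molecule that O1 has left. The carbons C3 and C4 belong to a five-membered ring, and C4 carries the ethoxy group. In the same step C4-C3 drops to a single bond, O2-C5 rises to a double bond, and C5-O9 drops to a single bond. As drawn, from left to right, this step is an epoxidation of an alkene by a peracid (the Prilezhaev reaction).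

The saddle point and the minima on both sides were optimised at B3LYP-D3(BJ)/def2-SVP in the gas phase. The other two levels are single points on those structures: each takes the geometries as they stand and works out a new energy. A chemist planning around this step has plain questions. How high is the saddle point at each level? What does each level give for the overall energy change? How far does each number lie from the one at the geometry's own level?

Unless something else is named, an energy here is an electronic energy at B3LYP-D3(BJ)/def2-SVP in the gas phase and a barrier is counted from the separated molecules. The optimised saddle point has a barrier of 4.5 kcal/mol at B3LYP-D3(BJ)/def2-SVP in the gas phase, in electronic energy, above the separated molecules. The first single point on the same structures yields a barrier of 11.9 kcal/mol at PBE0-D3(BJ)/def2-TZVP//B3LYP-D3(BJ)/def2-SVP in the gas phase, in electronic energy, above the separated molecules. The second single point brings a barrier of 17.0 kcal/mol at ωB97X-D/def2-TZVP//B3LYP-D3(BJ)/def2-SVP in the gas phase, in electronic energy, above the separated molecules.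

Now the balance between the alkene and peracid on one side and the ring product and acid on the other. The geometry's own level gives a reaction energy of -50.3 kcal/mol at B3LYP-D3(BJ)/def2-SVP in the gas phase, in electronic energy, between the separate, relaxed molecules of the two sides. The first single point comes out with a reaction energy of -52.2 kcal/mol at PBE0-D3(BJ)/def2-TZVP//B3LYP-D3(BJ)/def2-SVP in the gas phase, in electronic energy, between the separate, relaxed molecules of the two sides. The second has a reaction energy of -52.9 kcal/mol at ωB97X-D/def2-TZVP//B3LYP-D3(BJ)/def2-SVP in the gas phase, in electronic energy, between the separate, relaxed molecules of the two sides.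

That leaves the distance of each barrier from the geometry's own level, taken in the same order. Going from B3LYP-D3(BJ)/def2-SVP to PBE0-D3(BJ)/def2-TZVP//B3LYP-D3(BJ)/def2-SVP, in electronic energy in the gas phase, raises the barrier, counted from the separated molecules, by 7.4 kcal/mol. For the second single point, going from B3LYP-D3(BJ)/def2-SVP to ωB97X-D/def2-TZVP//B3LYP-D3(BJ)/def2-SVP, in electronic energy in the gas phase, raises the barrier, counted from the separated molecules, by 12.5 kcal/mol.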